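What sits on or next to the reacting atoms of `N#CC[C:4](CC#N)=[S+:7][O-:3].FC(F)(F)[C:1]#[CH:2]>>N#CC[C:4]1(CC#N)[S:7][O:3][C:1](C(F)(F)F)=[CH:2]1`? On the left, C4 carries two identical cyanomethyl groups, each a methylene carbon joined to a cyano group. C4 is double-bonded to S7, which bears a formal positive charge, and S7 is joined to O3, which bears a formal negative charge. In the second molecule, C1 carries the trifluoromethyl group and C2 carries one hydrogen, and a triple bond joins these two carbons.

As drawn, from left to right, this step is a 1,3-dipolar cycloaddition of a sulfine (a thiocarbonyl oxide) to an alkyne.

Which atoms of the two molecules become joined? Two bonds form between them. C4-C2 forms at the end of the alkyne that bears the hydrogen, and O3-C1 forms at the end that bears the trifluoromethyl group. The two ends of the sulfine unit, C4 and O3, thus meet the two carbons of the alkyne.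

What becomes of the bonds already there? No bond breaks as drawn: every pair of atoms joined on the left stays joined on the right. C4-S7 drops to a single bond, and C2-C1 drops from a triple to a double bond. S7-O3 is drawn as a single bond on both sides of the arrow, and the product shows no formal charge on S7 or O3.

What does the product look like? It holds a five-membered ring that runs from C4 to S7, on to O3, on to C1, on to C2 and back to C4, with one double bond in it, between C2 and C1. C4 now has four single bonds: to S7, to C2 and to the two methylene carbons. Its two cyanomethyl groups are identical, so C4 is no stereocentre. C1 bears O3 and the trifluoromethyl group, and C2 still bears its hydrogen.

What lies between the two ends? A path runs down from the saddle point to the complex of the two molecules on one side and to the product on the other. At the saddle point the reacting atoms C4, C2, C1, O3 and S7 form a ring of five atoms.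

Counted from the complex of the two partners, the energies are electronic, at B3LYP-D3(BJ)/def2-SVP in the gas phase; how far a bond has come is measured by the share made of its change in Wiberg bond order from end to end of the path. The step has a barrier of 18.8 kcal/mol and a reaction energy of -59.9 kcal/mol. The saddle point in numbers: C4-C2 2.25 Å (bond order 0.33) and O3-C1 2.13 Å (bond order 0.29).

At the saddle point the two forming bonds have come 30% of their way on the mean; its class, 405 steps computed alike, has a median of 30%, with eight of ten from 28% to 31%: this step lies at that median. Halved at the median of their reaction energies, -57.5 kcal/mol, these steps show a median of 29% at the saddle points of the more downhill half and of 30% in the other half: within a point of each other: in this class the two halves do not part; this step is of the more downhill half. Three classes, computed alike and ordered by their median reaction energies, each with that median and, behind it, the median of how far the bonds have come at its saddle points: this step's own class, 405 steps: -57.5 kcal/mol, 30%; 342 steps of the kind a [2+2] cycloaddition of a ketene with a carbonyl compound to a beta-lactone: -30.7 kcal/mol, 34%; 45 steps of the kind a loss of dihydrogen from a cyclohexa-1,4-diene to an arene: -3.4 kcal/mol, 47%. Within 2 points of the median of this step's class: there lie eight of ten or more of its steps, and so much a next step of the class has to allow for. The def2-SVP basis is too small for the bonds of oxidised sulfur. With the geometries unchanged, a better level, ωB97M-V/def2-TZVP, gives this step a barrier of 25.8 kcal/mol and a reaction energy of -51.5 kcal/mol. At ωB97M-V/def2-TZVP the median reaction energy for this step's class would be about -50 kcal/mol in place of -57.5 kcal/mol.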